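`[CH:8]#[N+:5][CH2-:6].C/[N:7]=[CH:3]/CCC#N>>C[N:7]1[CH2:6][N:5]=[CH:8][C@@H:3]1CCC#N`

`C[C:8]#[N+:5][CH2-:6].C/[N:7]=[CH:3]/CCC#N>>C[C:8]1=[N:5][CH2:6][N:7](C)[C@H:3]1CCC#N`

The pair shown is made of two reactions of a single class: from left to right as drawn, a 1,3-dipolar cycloaddition of a nitrile ylide to an imine each time.

The hydrogen member and the methyl member have the same imine on the left-hand side, with a double bond between N7 and C3; N7 bears a methyl group and C3 a two-carbon chain ending in a cyano group. Beside this imine stands a nitrile ylide, a chain of the three atoms C8, N5 and C6, with a triple bond between C8 and N5, a positive formal charge on N5 and a negative formal charge on the methylene end C6. The right-hand side of each reaction is a single molecule with one five-membered ring. The ring atoms are N7, C6, N5, C8 and C3. Two bonds form: C8-C3 is a new bond and C6-N7 is a new bond. C3-N7 drops to a single bond. The triple bond is gone, a double bond between C8 and N5 stands in its place, and the right-hand side carries no formal charges. The one changed group stands on C8: a hydrogen atom in the hydrogen member, a methyl group in the methyl member. On the left-hand side C8 is the triply bonded end of the ylide; on the right-hand side it is a ring atom. On both sides the group sits directly on an atom whose bonds change.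

The level B3LYP-D3(BJ)/def2-SVP and electronic energy are common to the four reaction energies; the same structures, those optimised in the gas phase, are used in both media; two reaction energies within 1.0 kcal/mol of each other are too close to call; otherwise the more negative one is named as the lower; a reaction energy is, for both members, the difference between the separate, relaxed molecules of the two sides, left-hand side subtracted from right-hand side. The reaction energies in the gas phase are -60.3 kcal/mol (the hydrogen member) and -63.2 kcal/mol (the methyl member): a difference of 2.9 kcal/mol, and the methyl member lies lower. In a conductor-like polarizable continuum model of acetonitrile the reaction energy of the hydrogen member is -57.8 kcal/mol and that of the methyl member -61.5 kcal/mol; the two differ by 3.7 kcal/mol, with the methyl member the lower. The methyl member's reaction energy less the hydrogen member's equals the energy of an exchange on paper, in which the methyl member's reaction runs forwards and the hydrogen member's backwards. The shifts from the gas phase to the conductor-like model of acetonitrile are +2.5 kcal/mol (the hydrogen member) and +1.7 kcal/mol (the methyl member); the difference was -2.9 kcal/mol and becomes -3.7 kcal/mol: a change of 0.8 kcal/mol. From 41 reactions of this class 41 pairs were formed and counted: a pair's difference changes by a median of 0.4 kcal/mol, against 1.6 kcal/mol for a reaction energy alone, both as sizes; in eight pairs out of ten the change is 0.8 kcal/mol or less; ranking is possible in the gas phase for 35 pairs: in the conductor-like model of acetonitrile the ranking comes out the same in 35, opposite in none, too close to call in none; this pair was itself counted. On a further pair from this class, estimate the difference in the conductor-like model of acetonitrile by the one in the gas phase; eight times out of ten the two lie within 0.8 kcal/mol; the ranking is kept in 35 of 35 ranked pairs; single reaction energies are shifted at least twice as much, 1.6 kcal/mol against 0.4 kcal/mol in the median; whether the continuum model is right in itself, these counts do not say. Carried over unchanged, this pair's difference would be off by 0.8 kcal/mol, within the 0.8 kcal/mol allowed; the methyl member stays the lower member, in the gas phase and in the conductor-like model of acetonitrile.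

How often such an estimate holds was counted on some computed cases of the class; for further cases it may hold less often.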